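Start with the bonds, as you always do. In `C[C:5](C)=[CH:7][CH2:2][S@:9](C)=[O:1]` a new bond C5-O1 forms, and C2-S9 breaks. Between these two ends lies the allyl unit: C7-C2 rises to a double bond, and C5-C7 drops to a single bond. At the sulfur, S9-O1 also drops to a single bond. What comes out? The product is `C[C:5](C)([CH:7]=[CH2:2])[O:1][S:9]C`, in which the oxygen O1 now stands between C5 and S9, and the vinyl group ends at C2.

Now count the atoms that take part: O1, S9, C2, C7, C5. At the saddle point these reacting atoms form a ring of five atoms. The sulfur keeps its methyl group throughout, and C5 keeps its two methyl groups.

How high is the saddle point above the starting sulfoxide? Before any number, you need the convention: energies are given in electronic energy at B3LYP-D3(BJ)/def2-SVP in the gas phase, unless something else is named, and a barrier is counted from the reactant at its lowest located minimum. The saddle point and the minima on both sides were optimised there, and all the other levels are single points on those geometries. For the climb the calculation gives an 11.6 kcal/mol barrier in electronic energy above the reactant at its lowest located minimum at B3LYP-D3(BJ)/def2-SVP in the gas phase. For the step from one side to the other it gives a reaction energy of -8.0 kcal/mol in electronic energy between the separate, relaxed molecules of the two sides at B3LYP-D3(BJ)/def2-SVP in the gas phase.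

What does the dispersion term do here? Switch it off, keep the functional and the basis set, and the calculation gives a 12.9 kcal/mol barrier in electronic energy above the reactant at its lowest located minimum at B3LYP/def2-SVP//B3LYP-D3(BJ)/def2-SVP in the gas phase. In the calculation, at B3LYP-D3(BJ)/def2-SVP, in electronic energy, the D3(BJ) dispersion term lowers the barrier, counted from the reactant at its lowest located minimum, by 1.3 kcal/mol.

Next, change the functional and keep the basis set. What happens to the number? The calculation finds that going from B3LYP-D3(BJ)/def2-SVP to PBE0-D3(BJ)/def2-SVP//B3LYP-D3(BJ)/def2-SVP, in electronic energy in the gas phase, raises the barrier, counted from the reactant at its lowest located minimum, by 3.6 kcal/mol.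

Now go back to the functional of the geometry and change the basis set alone. The calculation gives an 18.3 kcal/mol barrier in electronic energy above the reactant at its lowest located minimum at B3LYP-D3(BJ)/def2-TZVP//B3LYP-D3(BJ)/def2-SVP in the gas phase. Look at the other side of the step as well: there it gives a reaction energy of 4.5 kcal/mol in electronic energy between the separate, relaxed molecules of the two sides at B3LYP-D3(BJ)/def2-TZVP//B3LYP-D3(BJ)/def2-SVP in the gas phase.

Two functionals remain, both with that second basis set. What do they give for the same saddle point? With one of them the calculation gives a 24.0 kcal/mol barrier in electronic energy above the reactant at its lowest located minimum at M06-2X/def2-TZVP//B3LYP-D3(BJ)/def2-SVP in the gas phase, and beside it a reaction energy of -0.3 kcal/mol in electronic energy between the separate, relaxed molecules of the two sides at M06-2X/def2-TZVP//B3LYP-D3(BJ)/def2-SVP in the gas phase. For the other, the calculation finds that going from B3LYP-D3(BJ)/def2-SVP to ωB97X-D/def2-TZVP//B3LYP-D3(BJ)/def2-SVP, in electronic energy in the gas phase, raises the barrier, counted from the reactant at its lowest located minimum, by 13.9 kcal/mol. Outside that comparison, ωB97M-V/def2-TZVP gives this step a reaction energy of +1.1 kcal/mol on the same geometries. ωB97M-V/def2-TZVP also gives this step a barrier of 24.3 kcal/mol. In solution an allylic sulfoxide is as a rule more stable than its sulfenate, so that rearrangement usually runs slightly uphill.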